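`c1cc([C:8]#[N+:6][S-:4])ccc1C1CC1.Br[C:5]#[CH:1]`

Notes to self, straight from the drawings. C8 of `c1cc([C:8]#[N+:6][S-:4])ccc1C1CC1` carries an aryl group: a benzene ring with a cyclopropyl group at the para position, opposite the ring carbon bonded to C8. C8 is triply bonded to N6, which has a formal plus charge, and N6 is bonded to S4, which has a formal minus charge. S4 is the bare end of this three-atom chain and carries no group at all. The partner is bromoacetylene, `Br[C:5]#[CH:1]`. Its alkyne carbons are C5, which bears the bromine, and C1, which bears a hydrogen.

So two of the four atoms at the reacting ends have a substituent of real size: C8 has the aryl group and C5 has the bromine. S4 and C1 have none beyond the hydrogen on C1. The benzene ring has six atoms, the cyclopropyl ring has three, and both pass through the reaction unchanged as drawn.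

The ends of the chain join the ends of the alkyne: C8-C1 forms and S4-C5 forms, in the same step. C8-N6 and C1-C5 are triple bonds in the reactants and stand as ring bonds in the product. The nitrogen and the sulfur stay bonded to each other throughout.

The product, `Br[c:5]1[s:4][n:6][c:8](-c2ccc(C3CC3)cc2)[cH:1]1`, is an isothiazole, a five-membered ring with sulfur and nitrogen as neighbours and with no formal charges left. Going round it, the atoms run S4, N6, C8, C1, C5 and back to S4. The bromine stays on C5, next to S4. The aryl group, cyclopropyl included, stays on C8, next to N6. The hydrogen stays on C1, the ring carbon between C8 and C5.

This reaction's class has a card, which rests on 41 reactions of our own computing; each is, as drawn, a 1,3-dipolar cycloaddition of a nitrile sulfide to an alkyne, and has a path that joins its two ends; all of them are computed here along the path that bonds the substituted carbon of the alkyne to the sulfur end of the dipole, and pair a nitrile sulfide with a terminal alkyne; this reaction, of which the same holds, is not among them. The level is ωB97M-V/def2-TZVP//B3LYP-D3(BJ)/def2-SVP in the gas phase, the energies are electronic, and a barrier counts from the separated molecules. On the card the middle eight tenths of the barriers run from 5.6 kcal/mol to 11.5 kcal/mol, around a median of 8.4 kcal/mol: that median is the estimate for this reaction. How far such an estimate carries, the members show: left out in turn and given the median of the others, they are missed by 1.9 kcal/mol on the mean; for 44% of them the estimate lies within two kcal/mol. This reaction's barrier from the calculation itself is 12.0 kcal/mol. Against the card's middle eight tenths this barrier lies over the span's upper end. The estimate missed by 3.6 kcal/mol, too low; that is larger than the card's mean error of 1.9 kcal/mol. At the saddle point, for C8-C1 eight of ten of the card's reactions have 2.16 Å to 2.36 Å; their median, the estimate, is 2.24 Å, and the calculation gives 2.33 Å, 0.09 Å from it; for S4-C5 eight of ten of the card's reactions have 2.71 Å to 3.32 Å; their median, the estimate, is 2.85 Å, and the calculation gives 2.74 Å, 0.11 Å from it. S4-C5 is the longer of the two forming bonds in the card's estimate and in the calculation alike. As judged by how far its bonds have changed, the saddle point is early.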